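`CC(=O)OC[C:1]1=[CH:7][C@H:2]([SiH3:3])[CH:6]=[CH:5]1`

Start with what the drawing itself guarantees, since nothing else can be taken on trust yet. The ring has five carbon atoms. C2 is the one saturated ring carbon: it carries the silyl group and one hydrogen, and its ring neighbours are C6 and C7, each a carbon with one hydrogen. C1 carries the acetoxymethyl group, an ester group joined through one methylene carbon. Counting around the ring, C2 and C6 each stand two bonds from C1. What happens to these atoms is fixed by the reaction as drawn:

`CC(=O)OC[C:1]1=[CH:7][C@H:2]([SiH3:3])[CH:6]=[CH:5]1>>CC(=O)OC[C:1]1=[CH:5][C@@H:6]([SiH3:3])[CH:2]=[CH:7]1`

The step drawn here, read from left to right, is a [1,5]-sigmatropic shift of a silyl group around a cyclopentadiene ring.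

Reading the two sides against each other, Si3-C2 breaks and Si3-C6 forms. C2-C7 and C5-C1 rise to double bonds, while C6-C5 and C1-C7 drop to single bonds. The drawing says nothing about how all this is timed or what it costs, and those are the things a sceptic has to ask about.

From these structures the forecaster pictured silicon bridging C2 and C6 in one arrangement, roughly equidistant from both. The forecaster reasoned that C2 and C6 were equivalent with respect to C1. It reasoned that reactant and product would be close to mirror images of each other. The forecaster argued that the ester group stood too remote to shift the transition state toward either end. The transition state should then lie central along the path. The forecaster concluded that Si3-C2 should break and Si3-C6 should form in concert, with neither leading the other. No intermediate should appear on the way, only one smooth ascent and descent through a single saddle point. The forecaster assumed that silicon would tolerate partial pentacoordinate character at low cost, and it guessed a definite figure for the barrier.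

Those are claims, and each one now needs a number. To compare anything, the terms have to be fixed: unless something else is named, an energy here is an electronic energy at B3LYP-D3(BJ)/def2-SVP in the gas phase, and a barrier is counted from the minimum at the reactant end of the path. Likewise, by bond order is meant the Wiberg bond order in the IAO basis, by charge the IAO charge.

What do the atoms look like as the walk along the path begins? Near the reactant end there are two silicon-carbon distances to inspect: 2% into the stretch of the path in which the bonds change, the electronic energy at B3LYP-D3(BJ)/def2-SVP in the gas phase stands at 2.6 kcal/mol above the minimum at the reactant end of the path; Si3-C6 is 2.57 Å long (bond order 0.08), Si3-C2 is 1.94 Å long (0.76).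

Where, then, is the highest point of the walk? The transition state lies at 49% of the stretch of the path in which the bonds change. The blind forecast that the transition state would be central holds: judged by how far the bond changes have come, the transition state is central.

What do the two silicon-carbon bonds look like around that saddle? They deserve a second look: 50% into the stretch of the path in which the bonds change, the electronic energy at B3LYP-D3(BJ)/def2-SVP in the gas phase stands at 13.7 kcal/mol above the minimum at the reactant end of the path; Si3-C6 is 2.15 Å long (bond order 0.44), Si3-C2 is 2.16 Å long (0.41).

How high is the climb, and does the answer depend on the method? The calculation arrives at a barrier in electronic energy above the minimum at the reactant end of the path at B3LYP-D3(BJ)/def2-SVP in the gas phase that comes to 13.7 kcal/mol, and a second level of theory brings a barrier in electronic energy above the minimum at the reactant end of the path at ωB97M-V/def2-TZVP//B3LYP-D3(BJ)/def2-SVP in the gas phase that comes to 12.6 kcal/mol. On the height of the climb, the blind forecast of 15.0 kcal/mol for the barrier in electronic energy above the minimum at the reactant end of the path at B3LYP-D3(BJ)/def2-SVP in the gas phase came out 1.3 kcal/mol too high, which counts as a hit.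

The timing is the harder question, and the one measure to ask for is the place where each bond has covered its midpoint. Si3-C6 reaches half of its change at 48% of the stretch of the path in which the bonds change, and Si3-C2 reaches half of its change at 49% of that stretch. The blind forecast that the two bonds would change together along the path is left without a verdict here. The forecast that the path would run in one stage holds: the path has a single stage.

A sceptic also wants to see the other side of the saddle, and here the same pair of bonds is worth checking once more: 75% into the stretch of the path in which the bonds change, the electronic energy at B3LYP-D3(BJ)/def2-SVP in the gas phase stands at 7.3 kcal/mol above the minimum at the reactant end of the path; Si3-C6 is 1.98 Å long (bond order 0.71), Si3-C2 is 2.40 Å long (0.14). At 75% of that stretch the path is not yet at its end: the energy there lies 7.4 kcal/mol above the minimum at the product end of the path. The step carries a -0.1 kcal/mol reaction energy in electronic energy between the minima at the two ends of the path at B3LYP-D3(BJ)/def2-SVP in the gas phase.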